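On seeing `C[Si](C)(C)[C@H:7]([CH:8]=[CH2:2])[O:9][C:5]#[N:3]` and `C[Si](C)(C)/[CH:7]=[CH:8]/[CH2:2][N:3]=[C:5]=[O:9]`, the forecaster thought of a sigmatropic shift in which an allyl cyanate passes into an allyl isocyanate through a cyclic arrangement of the reacting atoms. The drawn structures leave no choice about the bookkeeping. O9 is bonded to C7, the carbon that also carries the trimethylsilyl group and the vinyl group. N3 sits at the outer end of the cyanate unit, and C2 is the terminal methylene carbon of the vinyl group. In the product N3-C2 is a new bond, O9-C7 is lost, N3-C5 has dropped from a triple to a double bond, C5-O9 has risen from a single to a double bond, and the carbon-carbon double bond stands between C7 and C8 instead of C8 and C2.

The forecaster reasoned that the isocyanate should be the more stable arrangement of nitrogen, carbon and oxygen, so that the step would run strongly downhill. It reasoned that a strongly downhill step of this kind should have a transition state that resembles the reactant. The forecaster argued that the silyl group on C7 would ease the flattening of that carbon and that the vinylsilane in the product should add some stabilisation. It expected both effects to bring the barrier down somewhat against an allyl cyanate without the silyl group. The silyl group was thought to take no direct part in the bond changes. For the geometry, the forecaster pictured a carbon-oxygen bond that would be stretched only moderately, and it expected the nitrogen-carbon contact to be still long. On position, the forecaster concluded that the transition state would come early on the path.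

The geometry comes before the energies. In the optimised transition state the reacting atoms form a ring of six atoms, and the path has a single stage. The breaking bond starts as O9-C7 measuring 1.49 Å at the reactant end of the path, and the saddle point has O9-C7 measuring 2.02 Å at the transition state. On this distance, the forecast of 1.95 Å for O9-C7 is 0.07 Å shorter than the calculated value and counts as a hit. The other end of the ring is the contact between the cyanate nitrogen and the methylene carbon. The calculation locates N3-C2 measuring 2.54 Å, against N3-C2 measuring 1.44 Å at the product end of the path. The blind forecast of 2.20 Å for N3-C2 at the transition state is 0.34 Å shorter than the calculated value.

Distances say where the atoms are; how much bonding has been exchanged is a separate question, and a convention is needed for it: by bond order is meant the Wiberg bond order in the IAO basis, by charge the IAO charge, at B3LYP-D3(BJ)/def2-SVP. At the ends of the ring the analysis returns O9-C7 with a bond order of 0.36 at the transition state and N3-C2 with a bond order of 0.15. Within the cyanate unit the analysis shows C5-O9 with a bond order of 1.47 and N3-C5 with a bond order of 2.44. The allyl part has C7-C8 with a bond order of 1.34 and C8-C2 with a bond order of 1.64. Expressed as progress, O9-C7 has covered 57% of the way to its product bond order, while N3-C2 has covered 15% of the way to its product bond order. The sequence along the whole path is a matter of its own: along the path O9-C7 changes before N3-C2. The averaged figure is what bears on the position of the saddle point: the two forming and breaking bonds have made 36% of their change in bond order on average at the transition state. As to that position, the blind forecast that the transition state would be early holds: the transition state is early.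

The charges can be followed on the two heteroatoms. O9 goes from a charge of -0.30 e on O9 at the reactant end of the path to a charge of -0.40 e on O9 at the transition state. For the nitrogen the same analysis assigns a charge of -0.32 e on N3 at the reactant end of the path and a charge of -0.40 e on N3 at the transition state.

The energies remain, and they need their convention: barriers are counted from the minimum at the reactant end of the path; unless something else is named they are given in electronic energy with zero-point energy, in the gas phase, at ωB97M-V/def2-TZVP//B3LYP-D3(BJ)/def2-SVP. The two minima are separated by a -27.3 kcal/mol reaction energy in electronic energy with zero-point energy between the minima at the two ends of the path at ωB97M-V/def2-TZVP//B3LYP-D3(BJ)/def2-SVP in the gas phase. The climb to the saddle point comes out as a barrier of 15.5 kcal/mol in electronic energy with zero-point energy above the minimum at the reactant end of the path at ωB97M-V/def2-TZVP//B3LYP-D3(BJ)/def2-SVP in the gas phase. Regarding this height, the blind forecast of 22.0 kcal/mol for the barrier in electronic energy with zero-point energy above the minimum at the reactant end of the path at ωB97M-V/def2-TZVP//B3LYP-D3(BJ)/def2-SVP in the gas phase lies 6.5 kcal/mol over the calculated value.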